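`[H]/[N:5]=[C:8](\C(N)=O)[CH:2](N)[NH2:9]`

A carboxamide group sits on C8 and two amino groups sit on its neighbour C2 in the step `[H]/[N:5]=[C:8](\C(N)=O)[CH:2](N)[NH2:9]>>NC(=O)[C:8]1([NH2:9])[NH:5][CH:2]1N`. The steps of its class are taken from two public data sets and computed anew: those in which the same pattern of bonds between the same elements forms, breaks and changes in order. The reactant `[H]/[N:5]=[C:8](\C(N)=O)[CH:2](N)[NH2:9]` is an open chain of three carbons: the carbonyl carbon of the carboxamide group, C8 and C2. C8 is an imine carbon. It carries a double bond to N5 and bears no hydrogen, and its other two neighbours are C2 and the carbonyl carbon. N5 bears one hydrogen. C2 is a saturated carbon with one hydrogen, the amino nitrogen N9 and a further amino group that carries no label. No atom in either structure carries a formal charge. The step is a rearrangement within one molecule: reactant and product are isomers, and no atom enters or leaves. Four bonds are involved. C8-N9 forms and C2-N5 forms. C2-N9 breaks. C8-N5 drops to a single bond. Neither the carboxamide group nor the unlabelled amino group has a bond that changes. At the saddle point the reacting atoms C2, C8, N5 and N9 form a ring of four atoms. The product `NC(=O)[C:8]1([NH2:9])[NH:5][CH:2]1N` is an aziridine, in which C2, C8 and N5 make up a three-membered ring. C8 now bears the carboxamide group and the amino group of N9, C2 bears its hydrogen and the unlabelled amino group, and N5 bears one hydrogen. The geometries come from B3LYP-D3(BJ)/def2-SVP; the barriers, electronic energies in the gas phase, count from the minimum at the reactant end of the path. From M06-2X/def2-TZVP to ωB97M-V/def2-TZVP this step's barrier goes from 52.7 kcal/mol to 52.2 kcal/mol: by -0.5 kcal/mol. In its class, 101 steps computed alike, the same change comes to -0.8 kcal/mol in the median and to between -1.9 kcal/mol and +0.4 kcal/mol in eight of ten: this step lies inside that span. Add the class's median to a barrier at M06-2X/def2-TZVP: in eight of ten or more of these steps the sum lay within 1.2 kcal/mol of the barrier at ωB97M-V/def2-TZVP; on a next step of the class allow for as much. On this step itself 52.7 kcal/mol with the median added gives 51.9 kcal/mol, 0.3 kcal/mol from the 52.2 kcal/mol at ωB97M-V/def2-TZVP: within that allowance; taken as it is, the barrier at M06-2X/def2-TZVP misses that at ωB97M-V/def2-TZVP by 0.5 kcal/mol; this step is one of the 101 steps counted.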